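The bonds to be made and broken are read from `CC[C:5]1=[CH:3][CH:9]=[CH:8][C@@H:1]1[B:2](C)C>>CC[C:5]1=[CH:1][C@@H:8]([B:2](C)C)[CH:9]=[CH:3]1`: B2-C8 forms and B2-C1 breaks. As drawn, from left to right, this step is a [1,5]-sigmatropic shift of a boryl group around a cyclopentadiene ring. The reactant is a five-membered carbon ring whose atoms run C1, C5, C3, C9, C8 and back to C1. Two ring bonds are drawn double, C3-C5 and C8-C9, and the single bond C9-C3 links them. C1 is the one saturated ring carbon. It bears a hydrogen and boron B2, and its configuration is drawn as defined. B2 is three-coordinate, bonded to C1 and to two methyl groups. C5 bears an ethyl group and no hydrogen, while C3, C9 and C8 each bear one hydrogen. C1 and C8 are direct neighbours in the ring, so the boron passes between two adjacent carbons. The ring keeps its five atoms, and no ring bond breaks. The change in the ring lies in the order of four of its bonds: C1-C5 rises to a double bond, C9-C3 rises to a double bond, C8-C9 drops to a single bond and C3-C5 drops to a single bond. In the product, C8 is the saturated ring carbon, bearing a hydrogen and the boron with its two methyl groups, and its configuration is drawn as defined. C1 now bears a hydrogen and no boron, and the ethyl group stands on C5 as it did in the reactant. Electronic energies in the gas phase, barriers from the reactant at its lowest located minimum; both levels on geometries from B3LYP-D3(BJ)/def2-SVP. Between M06-2X/def2-TZVP and ωB97M-V/def2-TZVP this step's barrier moves by +0.8 kcal/mol: from 2.3 kcal/mol to 3.1 kcal/mol. Over 44 steps of the class, computed alike, that change has a median of +0.6 kcal/mol; its middle eight tenths run from 0.0 kcal/mol to +0.9 kcal/mol: this step lies inside that span. In eight of ten or more of these steps the class's median, added to the barrier at M06-2X/def2-TZVP, gave the barrier at ωB97M-V/def2-TZVP to within 0.6 kcal/mol: on a next step of the class computed alike allow for that much. This step's own sum, 2.9 kcal/mol, misses its barrier at ωB97M-V/def2-TZVP by 0.2 kcal/mol: within the allowance; without the median added the miss is 0.8 kcal/mol; this step is itself among the 44 steps counted.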